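The question is how high the barrier of the step `C[S@@+:4]([CH2-:3])[CH2:5]/[CH:9]=[CH:7]/C1CC1>>C[S:4][CH2:3][C@@H:7](C1CC1)[CH:9]=[CH2:5]` is, and how that height depends on where the count starts and on the level of theory.

The positive sulfur S4 carries a methyl group, the negatively charged methylene C3 and the allylic carbon C5. C5 is bonded to C9, C9 is double-bonded to C7, and C7 bears the cyclopropyl group. In the step, C7-C3 forms and C5-S4 breaks, while C9-C5 rises to a double bond and C7-C9 drops to a single bond. The reacting atoms form a ring of five atoms at the transition state. As drawn, from left to right, this step is a [2,3]-sigmatropic rearrangement of an allylic sulfonium or ammonium ylide.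

The forecaster reasoned that C3 should reach C7 readily. The forecaster thought that the positive sulfur would loosen the weak allylic bond C5-S4. It reasoned that the cyclopropyl group on C7 would raise the barrier a little. The forecaster argued that the step should run strongly downhill because the opposite charges would cancel and a strong carbon-carbon bond would replace a weak carbon-sulfur bond. It also expected that moving the double bond to a terminal position would make the step somewhat less exothermic.

For the numbers from here on, barriers are counted from the reactant at its lowest located minimum; unless something else is named they are given in electronic energy, in the gas phase, at ωB97M-V/def2-TZVP//B3LYP-D3(BJ)/def2-SVP. This step has a barrier of 5.7 kcal/mol in electronic energy above the reactant at its lowest located minimum at ωB97M-V/def2-TZVP//B3LYP-D3(BJ)/def2-SVP in the gas phase. The blind forecast of 13.0 kcal/mol for the barrier in electronic energy above the reactant at its lowest located minimum at ωB97M-V/def2-TZVP//B3LYP-D3(BJ)/def2-SVP in the gas phase lies 7.3 kcal/mol over the calculated value.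

The starting point of the count comes next. The minimum at the reactant end of the path is a starting point of its own, and from it the calculation finds a barrier of 5.7 kcal/mol in electronic energy above the minimum at the reactant end of the path at ωB97M-V/def2-TZVP//B3LYP-D3(BJ)/def2-SVP in the gas phase.

The level of theory is the other choice. On the geometries optimised at B3LYP-D3(BJ)/def2-SVP, the saddle point's and those of the minima on both sides, the barrier in electronic energy above the reactant at its lowest located minimum in the gas phase comes to 1.0 kcal/mol at B3LYP-D3(BJ)/def2-SVP, 2.4 kcal/mol at B3LYP/6-31G(d), 2.7 kcal/mol at B3LYP-D3(BJ)/def2-TZVP, 5.1 kcal/mol at M06-2X/def2-TZVP and 5.7 kcal/mol at ωB97M-V/def2-TZVP. Three shifts against the geometry's own level complete the comparison. Going from B3LYP-D3(BJ)/def2-SVP to B3LYP/6-31G(d)//B3LYP-D3(BJ)/def2-SVP, in electronic energy in the gas phase, raises the barrier, counted from the reactant at its lowest located minimum, by 1.4 kcal/mol. Next, going from B3LYP-D3(BJ)/def2-SVP to B3LYP-D3(BJ)/def2-TZVP//B3LYP-D3(BJ)/def2-SVP, in electronic energy in the gas phase, raises the barrier, counted from the reactant at its lowest located minimum, by 1.7 kcal/mol. Last, going from B3LYP-D3(BJ)/def2-SVP to M06-2X/def2-TZVP//B3LYP-D3(BJ)/def2-SVP, in electronic energy in the gas phase, raises the barrier, counted from the reactant at its lowest located minimum, by 4.1 kcal/mol.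

What remains is where the step leads. The path ends with a reaction energy in electronic energy between the minima at the two ends of the path at ωB97M-V/def2-TZVP//B3LYP-D3(BJ)/def2-SVP in the gas phase that comes to -50.8 kcal/mol. The geometry's own level has a reaction energy in electronic energy between the minima at the two ends of the path at B3LYP-D3(BJ)/def2-SVP in the gas phase that comes to -51.0 kcal/mol. The separate molecules show a reaction energy in electronic energy between the separate, relaxed molecules of the two sides at ωB97M-V/def2-TZVP//B3LYP-D3(BJ)/def2-SVP in the gas phase that comes to -51.2 kcal/mol. The blind forecast of -38.0 kcal/mol for the reaction energy in electronic energy between the separate, relaxed molecules of the two sides at ωB97M-V/def2-TZVP//B3LYP-D3(BJ)/def2-SVP in the gas phase lies 13.2 kcal/mol over the calculated value.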